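How high is the barrier for `[H]/[N:1]=[C:5](\C)N.C[CH:2]([CH3:7])[CH3:4]>>C[CH:2]=[CH2:7].C[C:5](N)([NH2:1])[CH3:4]`, and what does its transition state look like?

The forecaster reasoned that hydrogen should bridge two centres reasonably well in a cyclic transfer, but that a methyl carbon should be a poor bridging atom. It reasoned that C4 would have to pass through a roughly inverted arrangement, bonded partially to C2 and C5 on opposite sides.

Now look at what the labels do. C2-C4 breaks and C4-C5 forms, which moves the methyl group C4 from the central carbon C2 to C5, the carbon that carries N1, a methyl group and an amino group. In the same step C7-H7 breaks and H7-N1 forms. C2-C7 rises to a double bond and C5-N1 drops to a single bond, which gives propene and a carbon bearing two nitrogens and two methyl groups. At the transition state the reacting atoms N1, C5, C4, C2, C7 and H7 form a ring of six atoms. Partner A is `C[CH:2]([CH3:7])[CH3:4]`, which bears C2, C4, H7 and C7, and partner B is `[H]/[N:1]=[C:5](\C)N`, which bears N1 and C5.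

The forecaster judged that partner A would offer no activation at all. The forecaster argued that the bonds to be broken were ordinary strong single bonds. It reasoned that C5 would be a poor electrophile toward a migrating methyl group. It thought that partner B would lose its conjugation and that the energy change would be near thermoneutral. The forecaster expected a barrier in the range of alkyl-shift pericyclic processes. It expected C4 to sit roughly midway between C2 and C5. The forming bond C4-C5 should be slightly longer than the breaking bond C2-C4. The forecaster concluded that a near-thermoneutral step should place the transition state in the middle.

Now to the calculation. Barriers are counted from the separated molecules; unless something else is named they are given in electronic energy, in the gas phase, at ωB97M-V/def2-TZVP//B3LYP-D3(BJ)/def2-SVP. For the whole step the calculation gives a 17.5 kcal/mol reaction energy in electronic energy between the separate, relaxed molecules of the two sides at ωB97M-V/def2-TZVP//B3LYP-D3(BJ)/def2-SVP in the gas phase. At this level the step is further uphill than the near-thermoneutral one that the forecaster expected.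

The cost of reaching the transition state splits into three terms, one for each partner and one for their contact. The 134.4 kcal/mol of electronic energy to distort partner A, the 8.5 kcal/mol of electronic energy to distort partner B and the electronic interaction energy of -53.3 kcal/mol between them add up to the barrier of 89.6 kcal/mol in electronic energy above the separated molecules at B3LYP-D3(BJ)/def2-SVP in the gas phase. The height you asked about is a barrier of 99.5 kcal/mol in electronic energy above the separated molecules at ωB97M-V/def2-TZVP//B3LYP-D3(BJ)/def2-SVP in the gas phase. The blind forecast of 78.0 kcal/mol for the barrier in electronic energy above the separated molecules at ωB97M-V/def2-TZVP//B3LYP-D3(BJ)/def2-SVP in the gas phase came out 21.5 kcal/mol too low.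

Next comes the geometry of the saddle point. The path runs in one stage. The path opens with C2-C4 measuring 1.53 Å at the reactant end of the path, and the optimised structure has C2-C4 measuring 2.33 Å at the transition state. The forecast of 2.15 Å for C2-C4 came out 0.18 Å too short. On the side of C5 the calculation has C4-C5 measuring 1.55 Å at the product end of the path and C4-C5 measuring 2.59 Å at the transition state. The forecast of 2.22 Å for C4-C5 came out 0.37 Å too short. For the hydrogen the same structure has C7-H7 measuring 1.77 Å and H7-N1 measuring 1.08 Å.

Lengths alone leave the bonding open, so we turn to bond orders. Bond orders are Wiberg bond orders in the IAO basis and charges are IAO charges, at B3LYP-D3(BJ)/def2-SVP. The two partial bonds at C4 carry a C2-C4 bond order of 0.40 at the transition state and a C4-C5 bond order of 0.22. H7 has a C7-H7 bond order of 0.15 and an H7-N1 bond order of 0.74. The remaining two bonds of the ring stand at a C2-C7 bond order of 1.53 and a C5-N1 bond order of 1.35.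

What passes between the two molecules? The gap from the HOMO of partner A to the LUMO of partner B at B3LYP-D3(BJ)/def2-SVP, 9.7 eV, is larger than the gap from the HOMO of partner B to the LUMO of partner A at B3LYP-D3(BJ)/def2-SVP, 7.7 eV. At the saddle point, partner B has given up 0.31 e of charge at the transition state.

How far has each bond come? At the methyl group, C2-C4 has covered 61% of the way to its product bond order at the transition state, and C4-C5 has covered 23% of the way to its product bond order. At the hydrogen, C7-H7 has covered 85% of the way to its product bond order, and H7-N1 has covered 80% of the way to its product bond order. The four forming and breaking bonds have made 62% of their change in bond order on average, with a synchronicity of 0.78 at the transition state. Along the path C4-C5 lags behind C2-C4, and along the path C7-H7 and H7-N1 change together. The blind forecast that the transition state would be central does not hold: the saddle point is late.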